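What could the forecaster see? The structures of the two molecules, the bonds that change, the level and the medium. What could it not see? Any number of the calculation. The reaction as drawn is `C[C:10](=[O:6])[CH:7]=[C:4]=[O:2].Brc1ccc([C:1]#[CH:3])cc1>>C[c:10]1[o:6][c:1](-c2ccc(Br)cc2)[cH:3][c:4](=[O:2])[cH:7]1`. As drawn, from left to right, this step is a [4+2] cycloaddition of an alpha-oxoketene with an alkyne to a 4H-pyran-4-one. Partner A is `C[C:10](=[O:6])[CH:7]=[C:4]=[O:2]`, which bears O2, C4, O6, C7 and C10, and partner B is `[CH:3]#[C:1]c1ccc(Br)cc1`, which bears C1 and C3. In partner A, O6 is the oxygen of the acetyl group on C10, C7 links C10 to C4, and C4 is the central ketene carbon that carries O2. In partner B, C3 is the terminal alkyne carbon and C1 carries the bromophenyl ring. Two bonds form, O6-C1 and C4-C3. The product carries a six-membered ring.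

What can be reasoned from that alone? The forecaster reasoned that C4 was the electrophilic site of the cumulene and that C3 was the more accessible end of the triple bond. The carbon-carbon bond should then form ahead of the other, with C4-C3 well advanced at the saddle point. Attack from C3 would leave positive character on C1, and the forecaster thought the aryl ring would spread that charge. O6 would close onto C1 at a long distance, and the forecaster expected O6-C1 to be only loosely engaged. On the height of the climb, the forecaster judged the neutral alkyne a modest nucleophile and the ketene only modestly activated by the acetyl group. It reasoned that the alkyne would also have to bend and the aryl ring to twist slightly. The forecaster judged the geometry to lie midway between the separate molecules and the flat ring, and it concluded that the transition state would be central.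

Each of those claims needs a number behind it. The saddle point of the calculation comes with a single imaginary frequency of 238i cm-1. How long is C4-C3 there? The optimised structure has a C4-C3 distance of 1.82 Å at the transition state, and the forecast of 2.05 Å for C4-C3 was 0.23 Å too long. And O6-C1? The same structure has an O6-C1 distance of 2.83 Å, and the forecast of 2.45 Å for O6-C1 was 0.38 Å too short. For scale, the ring closes with a C4-C3 distance of 1.47 Å at the product end of the path and an O6-C1 distance of 1.36 Å.

Distances give no direct measure of bonding, so what does? For that question, bond orders are Wiberg bond orders in the IAO basis and charges are IAO charges, at B3LYP-D3(BJ)/def2-SVP. The bond order of O6-C1 at the transition state, 0.01, is smaller than that of C4-C3, 0.50. How far has each bond come along its own path? C4-C3 has made 46% of its change in bond order at the transition state, and O6-C1 has made 1% of its change in bond order. The two forming bonds have made 24% of their change in bond order on average; the same structure has a synchronicity of 0.04 at the transition state. What does the motion across the saddle point involve? Of the stretching of the two forming bonds in the imaginary mode, C4-C3 makes up 100%, and of the stretching of the two forming bonds in the imaginary mode, O6-C1 makes up 0%. On where the transition state lies along the path, the blind forecast that the transition state would be central does not hold: the transition state is early.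

Which frontier pairing is the closer one? The gap from the HOMO of partner B to the LUMO of partner A at B3LYP-D3(BJ)/def2-SVP, 4.9 eV, is smaller than the gap from the HOMO of partner A to the LUMO of partner B at B3LYP-D3(BJ)/def2-SVP, 5.7 eV. And which way has charge moved by the saddle point? Partner B has given up 0.35 e of charge at the transition state, and partner A has taken up 0.35 e of charge at the transition state.

That leaves the energies, and a sceptic asks for their terms before their values. Barriers are counted from the separated molecules; unless something else is named they are given in electronic energy with zero-point energy, in the gas phase, at ωB97M-V/def2-TZVP//B3LYP-D3(BJ)/def2-SVP. The step as a whole carries a reaction energy in electronic energy with zero-point energy between the separate, relaxed molecules of the two sides at ωB97M-V/def2-TZVP//B3LYP-D3(BJ)/def2-SVP in the gas phase that comes to -51.8 kcal/mol. What does the climb itself come to? With the saddle point and the minima on both sides kept as optimised at B3LYP-D3(BJ)/def2-SVP, the barrier in electronic energy with zero-point energy above the separated molecules in the gas phase comes to 11.5 kcal/mol at B3LYP-D3(BJ)/def2-SVP, 14.4 kcal/mol at B3LYP-D3(BJ)/def2-TZVP, 12.7 kcal/mol at PBE0-D3(BJ)/def2-TZVP, 19.7 kcal/mol at ωB97X-D/def2-TZVP and 20.6 kcal/mol at ωB97M-V/def2-TZVP. The blind forecast of 24.0 kcal/mol for the barrier in electronic energy with zero-point energy above the separated molecules at ωB97M-V/def2-TZVP//B3LYP-D3(BJ)/def2-SVP in the gas phase was 3.4 kcal/mol too high.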